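A: Look at the two reactants as drawn, `C[N:9]([C:6]#N)[CH2:5][OH:2]` and `N#[C:6][NH:9][CH2:5][OH:2]`. In each, N9 carries the cyano carbon C6 and the methylene carbon C5, and C5 carries the hydroxyl oxygen O2. The third group on N9 is a methyl group in one member and a hydrogen in the other.

B: So the varied group sits directly on a reacting atom.

A: Yes. N9-C6 breaks and C5-O2 breaks, while O2-C6 forms. The products are cyanic acid, `N#CO`, and an imine, `C=NC` or `C=N`. The reacting atoms form a ring of four atoms at the transition state.

B: What would one say from the structures alone?

A: The forecaster reasoned that C5 would take on cationic character as its bond to oxygen gives out, and that the lone pair on N9 would have to support it. It reasoned that a methyl group should feed electron density to N9 better than a hydrogen would. The forecaster argued that the more substituted imine should be the more stable product, and that part of this stabilisation would show at the transition state. It thought that methyl might strengthen the bond from N9 to the cyano carbon in the reactant, but it judged that this effect would weigh less. The forecaster expected the methyl member to have the lower barrier.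

B: Conventions before any energy, please.

A: Throughout, energies are given in electronic energy at B3LYP-D3/TZVP in the gas phase, unless something else is named, and a barrier is counted from the reactant as the data set optimised it on its own. The energies are the RGD1 data set's own, at B3LYP-D3/TZVP; the set assigned each saddle point to its reaction with a trained classifier and reports no path followed from any of them at a DFT level; bond orders and charges are ours, at B3LYP-D3(BJ)/def2-SVP on the data set's geometries. On the direction of the effect: the blind forecast that the methyl member would have the lower barrier holds: the barrier in electronic energy at B3LYP-D3/TZVP in the gas phase (above the reactant as the data set optimised it on its own) for the hydrogen member, 75.7 kcal/mol, is higher than that for the methyl member, 68.6 kcal/mol.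

B: And its size?

A: In the calculation, the barrier in electronic energy at B3LYP-D3/TZVP in the gas phase (above the reactant as the data set optimised it on its own) of the methyl member lies 7.1 kcal/mol below that of the hydrogen member. The blind forecast of 2.5 kcal/mol for the gap by which the methyl member would lie below the other, both barriers taken in electronic energy at B3LYP-D3/TZVP in the gas phase (above the reactant as the data set optimised it on its own), came out 4.6 kcal/mol too small.

B: Where does each step finish in energy?

A: For the two product sides, the reaction energy in electronic energy at B3LYP-D3/TZVP in the gas phase (between the molecules of the two sides, each as the data set optimised it on its own) for the hydrogen member, 28.5 kcal/mol, is higher than that for the methyl member, 23.6 kcal/mol.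

B: Now the saddle points. How do you count how far a bond has come?

A: Here by bond order is meant the Wiberg bond order in the IAO basis, at B3LYP-D3(BJ)/def2-SVP on the data set's geometries. The methyl member comes up for inspection with the bond at C5, next to the substituted nitrogen: C5-O2 is further along than N9-C6 at the transition state of the methyl member, and C5-O2 is further along than O2-C6 at the transition state of the methyl member.

B: What about the hydrogen member?

A: There, at the transition state of the hydrogen member, C5-O2 is further along than N9-C6, and at the transition state of the hydrogen member, O2-C6 is less advanced than C5-O2.

B: Set the two transition states side by side, then.

A: Across the pair, the two members are about the same in the mean share of their change in bond order that the three forming and breaking bonds have made, the share of its change in bond order that O2-C6 has made, the share of its change in bond order that N9-C6 has made, the share of its change in bond order that C5-O2 has made and the synchronicity, all at the transition state.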